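The forecaster could see the two structures and the bonds that change, and it could see no energy, no length and no bond order. What exactly was in front of it? The step as drawn is `[BH3-:8][NH3+:9].C[C:6](C)=[N:3]c1ccco1>>[BH2:8][NH2:9].C[CH:6](C)[NH:3]c1ccco1`. As drawn, from left to right, this step is a transfer of two hydrogens from an amine borane to an imine. Partner A is `[BH3-:8][NH3+:9]`, which bears N9, H8, B8 and H9, and partner B is `C[C:6](C)=[N:3]c1ccco1`, which bears N3 and C6.

What can be read off these drawings with certainty? In partner A, B8 carries H8 and N9 carries H9, and boron and nitrogen are joined. In partner B, N3 is double-bonded to C6, C6 bears two methyl groups and N3 bears the furyl ring. H9-N3 and H8-C6 form, while H9-N9 and B8-H8 break. C6-N3 drops to a single bond. Everything beyond that has to be reasoned.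

The forecaster reasoned that release of the neutral boron-nitrogen product would keep the barrier in check. It thought the two methyl groups on C6 would raise the cost of moving H8 onto that carbon. It reasoned that the furyl ring would make N3 a weaker proton acceptor and C6 more electrophilic, and it judged that these effects would roughly cancel. From this the forecaster inferred a barrier height. It expected B8-H8 to be stretched at the transition state, and it expected H9 to be still closer to N9 than to N3. The forecaster expected a central transition state.

Now the tests, one at a time. Does a saddle point for this motion exist at all? The calculation finds a single imaginary frequency of 1224i cm-1, and the path runs in one stage. Which atoms carry that mode? Of the stretching of the four forming and breaking bonds in the imaginary mode, H9-N3 makes up 41%; of the stretching of the four forming and breaking bonds in the imaginary mode, H9-N9 makes up 35%. And the other hydrogen? Of the stretching of the four forming and breaking bonds in the imaginary mode, H8-C6 makes up 15%; of the stretching of the four forming and breaking bonds in the imaginary mode, B8-H8 makes up 8%.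

How far has the boron-bound hydrogen moved from its place? The path opens with B8-H8 at 1.23 Å at the reactant end of the path, and the optimised saddle point has B8-H8 at 1.37 Å at the transition state. The forecast of 1.36 Å for B8-H8 came out 0.01 Å too short, which counts as a hit.

What of the bond forming at the other end? The path closes with H9-N3 at 1.02 Å at the product end of the path, and the saddle point has H9-N3 at 1.36 Å at the transition state. The forecast of 1.45 Å for H9-N3 came out 0.09 Å too long, which counts as a hit. Two distances remain to complete the geometry, and the same structure has H9-N9 at 1.22 Å and H8-C6 at 1.45 Å.

Which energies belong to this geometry? A convention has to be fixed for any answer: barriers are counted from the separated molecules; unless something else is named they are given in electronic energy with zero-point energy, in the gas phase, at M06-2X/def2-TZVP//B3LYP-D3(BJ)/def2-SVP. The step as a whole comes with a -27.0 kcal/mol reaction energy in electronic energy with zero-point energy between the separate, relaxed molecules of the two sides at M06-2X/def2-TZVP//B3LYP-D3(BJ)/def2-SVP in the gas phase. Does the barrier depend on the method chosen? Keeping the structures of the saddle point and of the minima on both sides as B3LYP-D3(BJ)/def2-SVP gave them, the barrier in electronic energy with zero-point energy above the separated molecules in the gas phase is 4.1 kcal/mol at B3LYP-D3(BJ)/def2-SVP, 7.1 kcal/mol at B3LYP-D3(BJ)/6-31G(d), 9.8 kcal/mol at ωB97M-V/def2-TZVP, 4.8 kcal/mol at ωB97X-D/def2-SVP and 8.6 kcal/mol at M06-2X/def2-TZVP. The blind forecast of 21.0 kcal/mol for the barrier in electronic energy with zero-point energy above the separated molecules at M06-2X/def2-TZVP//B3LYP-D3(BJ)/def2-SVP in the gas phase came out 12.4 kcal/mol too high.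

One question remains, and it needs a definition: by bond order is meant the Wiberg bond order in the IAO basis, by charge the IAO charge, at B3LYP-D3(BJ)/def2-SVP. What happens on the two atoms that give up hydrogen and the one that takes up H9? B8 opens with -0.36 e on B8 at the reactant end of the path and reaches -0.19 e on B8 at the transition state. N3 opens with -0.28 e on N3 at the reactant end of the path and reaches -0.37 e on N3 at the transition state. N9 opens with -0.40 e on N9 at the reactant end of the path and reaches -0.45 e on N9 at the transition state.

What do the bonds themselves say at the saddle point? The bond order of H9-N3 at the transition state, 0.37, and that of H8-C6, 0.39, are about the same. The bond order of H9-N9 at the transition state, 0.52, and that of B8-H8, 0.54, are about the same. How far have they come along the path? The structure has a synchronicity of 0.93 at the transition state, and the four forming and breaking bonds have made 39% of their change in bond order on average at the transition state. The blind forecast that the transition state would be central does not hold: this is an early transition state.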